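Look at the groups in the reaction as drawn, `O=[C:8]=[CH:5]F.CCC(C)=[C:1]=[O:2]>>CC/C(C)=[C:1]1/[C@H:5](F)[C:8](=O)[O:2]1`: C5 bears a fluorine and a hydrogen, and the carbon next to C1 bears a methyl and an ethyl group. The step drawn here, read from left to right, is a [2+2] cycloaddition of two ketenes to a 4-alkylidene beta-lactone (the diketene type).

What do you have on the left? Two ketenes. In `O=[C:8]=[CH:5]F`, C5 is double-bonded to C8, and C8 is double-bonded to its oxygen. In `CCC(C)=[C:1]=[O:2]`, the carbon with the methyl and ethyl groups is double-bonded to C1, and C1 is double-bonded to O2.

What stands on the right? One molecule, `CC/C(C)=[C:1]1/[C@H:5](F)[C:8](=O)[O:2]1`. Its ring has four members: three carbons and one oxygen.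

Which bonds are new? C5-C1 forms and C8-O2 forms, and each of these two bonds joins one ketene to the other. Which bonds are gone? No bond breaks as drawn, but C5-C8 drops to a single bond and C1-O2 drops to a single bond.

What do the reacting atoms carry on the right? C5 has four different partners, namely fluorine, hydrogen, C1 and C8, and it is drawn as a stereocentre. C8 is the carbonyl carbon of the ring, bonded to O2. C1 has its double bond outside the ring, to the carbon with the methyl and ethyl groups.

The energies are electronic, in the gas phase; reaction energies are differences between the separate, relaxed molecules of the two sides; only the level of the energy changes: the geometries are those of B3LYP-D3(BJ)/def2-SVP. From M06-2X/def2-TZVP to ωB97M-V/def2-TZVP this step's reaction energy goes from -42.0 kcal/mol to -43.7 kcal/mol: a shift of -1.7 kcal/mol. Over 134 counted steps of this class, the same change of level shifts the reaction energy by -1.9 kcal/mol in the median, by -2.5 kcal/mol to -1.3 kcal/mol in eight of ten; this step, one of those counted, lies inside that span. For a further step in this class, the reaction energy at ωB97M-V/def2-TZVP is estimated as the one at M06-2X/def2-TZVP less 1.9 kcal/mol, with a margin of 0.6 kcal/mol, that span's farthest reach from its median; the margin is on the shift between the two levels alone, not on how accurate either level is. For this step the rule yields -42.0 kcal/mol less 1.9 kcal/mol, that is -43.9 kcal/mol, where ωB97M-V/def2-TZVP gives -43.7 kcal/mol, 0.2 kcal/mol away, inside the margin.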